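Start with the groups on the reacting atoms in `C1(C(=O)S/C(=N\C[CH:7]=[CH2:4])N1CCCNc1c2ccc(cc2ncc1)Cl)=O.C1CCCC(C1)[C:3]#[N+:1][O-:8]>>C1CC(CCC1)[C:3]1=[N:1][O:8][C@H:7](C/N=C2\SC(=O)C(=O)N2CCCNc2ccnc3c2ccc(Cl)c3)[CH2:4]1`. C4 is a bare terminal methylene end. C7, its alkene neighbour, bears one hydrogen and a methylene group. That methylene is bonded to a nitrogen, which is doubly bonded to a carbon of the ring holding the sulfur and the two carbonyl groups. In the cyclohexyl nitrile oxide, C3 carries the cyclohexyl ring and a triple bond to N1, and N1 carries O8. The reaction is a cycloaddition of a nitrile oxide to a terminal alkene. Two bonds form, C4-C3 and C7-O8.

The forecaster was given the structures, the bonds that change, the method and what was asked, and no number. The forecaster judged the alkene to be essentially unactivated. It reasoned that the imino nitrogen and its ring would exert only a mild inductive pull on C7. The forecaster expected the cyclohexyl group to add little hindrance. The forecaster reasoned that bending the dipole and pyramidalizing the alkene carbons would cost energy, and it reasoned that early bond formation and a strong release of energy would hold that cost down. It expected dispersion contact with the cyclohexyl group to pull the barrier down slightly.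

The forecaster expected an early transition state with C4-C3 ahead of C7-O8. It reasoned that C4 was unhindered and that C3 overlapped well with it. It expected the substituent at C7 to hold back the carbon-oxygen bond. The source of both geometries and energies is OrbMol v2 (a neural network potential). The potential stands in for ωB97M-V/def2-TZVPD. A small network taught on like steps at the potential's target DFT level corrected both geometries and energies.

Now the saddle point itself. The optimised structure has 2.18 Å for C4-C3 and 2.22 Å for C7-O8 at the saddle. The guess of 2.27 Å for C4-C3 was 0.09 Å too long. On the carbon-oxygen side, the forecast of 2.42 Å for C7-O8 lay 0.20 Å too long.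

Lengths are one measure, and bond orders are another. Here Wiberg bond orders and charges were computed with GFN2-xTB. The forming bonds show C4-C3 with a bond order of 0.28 at the saddle point and C7-O8 with a bond order of 0.21. Inside the alkene and the dipole, the saddle point has C4-C7 with a bond order of 1.68, C3-N1 with a bond order of 2.10 and N1-O8 with a bond order of 1.36.

That leaves the energy. Numbers mean gas-phase electronic energy, measured from the separated molecules. The climb comes out as a barrier of 12.0 kcal/mol. The blind guess of 9.0 kcal/mol for the barrier was 3.0 kcal/mol too low. For the whole step the calculation gives an energy of reaction of -51.2 kcal/mol between the separated, relaxed molecules of the two sides. One initial conformer underlies the barrier.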